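Look at what sits on the reacting atoms in `CO[C:6](=[S:5])[O:7][c:4]1ccc(F)cc1>>CO[C:6]([S:5][c:4]1ccc(F)cc1)=[O:7]`. On the left, O7 carries the aryl ring through C4, and that ring has a fluorine atom on the carbon opposite C4. O7 is also bonded to C6, which holds a methoxy group and a double bond to S5. In this drawing S5 and C4 share no bond; O7 and C6 stand between them.

What must change to reach the right-hand side? C4-S5 forms and C4-O7 breaks. O7-C6 rises to a double bond, and C6-S5 drops to a single bond. The methoxy group and the fluorine atom stay where they are drawn.

As drawn, from left to right, this step is a 1,3 shift of an aryl group from oxygen to sulfur in O-aryl thiono compounds.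

Two questions lie open. How high is the saddle point between these two minima? And how far does that number differ from one level to the next?

The saddle point and the minima on both sides were optimised at B3LYP-D3(BJ)/def2-SVP, the geometry's own level. Every other level you meet today is a single point on those structures. Energies are given in electronic energy at B3LYP-D3(BJ)/def2-SVP in the gas phase and a barrier is counted from the reactant at its lowest located minimum, unless something else is named.

What does the geometry's own level give? You get a 45.0 kcal/mol barrier at B3LYP-D3(BJ)/def2-SVP in the gas phase, in electronic energy, above the reactant at its lowest located minimum. The whole step comes with a -13.4 kcal/mol reaction energy at B3LYP-D3(BJ)/def2-SVP in the gas phase, in electronic energy, between the reactant and the product, each at its lowest located minimum.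

Now the other levels, one name after another. Begin with B3LYP/def2-SVP, which shares its basis set with the geometry's own level. What barrier does it carry? It gives a 45.2 kcal/mol barrier at B3LYP/def2-SVP//B3LYP-D3(BJ)/def2-SVP in the gas phase, in electronic energy, above the reactant at its lowest located minimum. Beside that barrier stands a -13.4 kcal/mol reaction energy at B3LYP/def2-SVP//B3LYP-D3(BJ)/def2-SVP in the gas phase, in electronic energy, between the reactant and the product, each at its lowest located minimum. With B3LYP-D3(BJ)/def2-SVP as the reference, B3LYP/def2-SVP//B3LYP-D3(BJ)/def2-SVP moves the barrier, counted from the reactant at its lowest located minimum, by no more than 0.2 kcal/mol, in electronic energy in the gas phase: the two values count as about the same.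

Next comes a change of basis set, with B3LYP-D3(BJ)/def2-TZVP. What do you find for the saddle point? You find a 42.8 kcal/mol barrier at B3LYP-D3(BJ)/def2-TZVP//B3LYP-D3(BJ)/def2-SVP in the gas phase, in electronic energy, above the reactant at its lowest located minimum. For the two minima, the calculation has a -16.3 kcal/mol reaction energy at B3LYP-D3(BJ)/def2-TZVP//B3LYP-D3(BJ)/def2-SVP in the gas phase, in electronic energy, between the reactant and the product, each at its lowest located minimum. With B3LYP-D3(BJ)/def2-SVP as the reference, B3LYP-D3(BJ)/def2-TZVP//B3LYP-D3(BJ)/def2-SVP gives a barrier, counted from the reactant at its lowest located minimum, that is 2.2 kcal/mol lower, in electronic energy in the gas phase.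

Three further names use that same basis set. Take them one at a time, and keep the structures in mind: they stay as optimised.

What about M06-2X/def2-TZVP? It returns a 49.3 kcal/mol barrier at M06-2X/def2-TZVP//B3LYP-D3(BJ)/def2-SVP in the gas phase, in electronic energy, above the reactant at its lowest located minimum. On the reaction side you read a -14.0 kcal/mol reaction energy at M06-2X/def2-TZVP//B3LYP-D3(BJ)/def2-SVP in the gas phase, in electronic energy, between the reactant and the product, each at its lowest located minimum. With B3LYP-D3(BJ)/def2-SVP as the reference, M06-2X/def2-TZVP//B3LYP-D3(BJ)/def2-SVP gives a barrier, counted from the reactant at its lowest located minimum, that is 4.3 kcal/mol higher, in electronic energy in the gas phase.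

Then ωB97M-V/def2-TZVP. For the saddle point you now have a 46.8 kcal/mol barrier at ωB97M-V/def2-TZVP//B3LYP-D3(BJ)/def2-SVP in the gas phase, in electronic energy, above the reactant at its lowest located minimum. Its partner for the whole step is a -15.3 kcal/mol reaction energy at ωB97M-V/def2-TZVP//B3LYP-D3(BJ)/def2-SVP in the gas phase, in electronic energy, between the reactant and the product, each at its lowest located minimum. With B3LYP-D3(BJ)/def2-SVP as the reference, ωB97M-V/def2-TZVP//B3LYP-D3(BJ)/def2-SVP gives a barrier, counted from the reactant at its lowest located minimum, that is 1.8 kcal/mol higher, in electronic energy in the gas phase.

One name remains, ωB97X-D/def2-TZVP. What does it give for the saddle point? The computed value is a 47.2 kcal/mol barrier at ωB97X-D/def2-TZVP//B3LYP-D3(BJ)/def2-SVP in the gas phase, in electronic energy, above the reactant at its lowest located minimum. The whole step here carries a -15.9 kcal/mol reaction energy at ωB97X-D/def2-TZVP//B3LYP-D3(BJ)/def2-SVP in the gas phase, in electronic energy, between the reactant and the product, each at its lowest located minimum. With B3LYP-D3(BJ)/def2-SVP as the reference, ωB97X-D/def2-TZVP//B3LYP-D3(BJ)/def2-SVP gives a barrier, counted from the reactant at its lowest located minimum, that is 2.2 kcal/mol higher, in electronic energy in the gas phase.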